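Bromo member: `Br[C:9]1=[C:4](c2ccccc2)[C@H:8]2CC[C@@H:5]1[C:3]2=[O:2]>>[O+:2]#[C-:3].Br[C:9]1=[CH:5]CC[CH:8]=[C:4]1c1ccccc1`

Fluoro member: `F[C:9]1=[C:4](c2ccccc2)[C@@H:8]2CC[C@H:5]1[C:3]2=[O:2]>>[O+:2]#[C-:3].F[C:9]1=[CH:5]CC[CH:8]=[C:4]1c1ccccc1`

The pair shown is made of two reactions of a single class: from left to right as drawn, a cheletropic loss of carbon monoxide from a cyclic ketone to a diene each time.

Both reactions have one bridged bicyclic ketone on the left-hand side and two molecules on the right-hand side: carbon monoxide and a cyclohexadiene that carries a phenyl group and a halogen. On the left-hand side, the carbonyl carbon C3 is the one-atom bridge between the bridgehead carbons C5 and C8, and O2 is bonded to C3 alone. C9 and C4 form a two-atom bridge between the same bridgehead carbons, joined by a double bond. On the right-hand side, C3 and O2 make up carbon monoxide and are bonded to no other atom. C5-C3 breaks and C8-C3 breaks. C5-C9 rises to a double bond, C4-C8 rises to a double bond, and C9-C4 drops to a single bond. C3-O2 is drawn double on the left-hand side and triple on the right-hand side. The one group changed from one member to the other is the halogen: bromine in the bromo member, fluorine in the fluoro member. On each side it sits on C9, an atom whose own bonds change. On the left-hand side, C9 stands next to the bridgehead carbon C5, and C3 lies two bonds from C9. On the right-hand side, C9 is one of the two inner atoms of the diene, between C5 and C4.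

Only the level changes; the reaction energies stay electronic and in the gas phase; the structures of reactants and products were optimised once, at B3LYP-D3(BJ)/def2-SVP, and both levels use them; lower means more negative or less positive, and a lower member is named only where the two differ by more than 1.0 kcal/mol; one definition serves both members: right-hand side less left-hand side, taken between the separate, relaxed molecules of the two sides.

Taken at B3LYP-D3(BJ)/def2-SVP, the reaction energy is 14.0 kcal/mol in the bromo member's case and 11.9 kcal/mol in the fluoro member's, so that the fluoro member lies 2.1 kcal/mol lower.

For the reaction energy at ωB97M-V/def2-TZVP the calculation returns 9.6 kcal/mol for the bromo member and 7.5 kcal/mol for the fluoro member; the difference comes to 2.1 kcal/mol, and the lower value belongs to the fluoro member.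

On paper, the fluoro member's reaction forwards and the bromo member's backwards add up to an exchange, whose energy is the fluoro member's reaction energy less the bromo member's.

The bromo member's reaction energy shifts by -4.4 kcal/mol between B3LYP-D3(BJ)/def2-SVP and ωB97M-V/def2-TZVP; the fluoro member's shifts by -4.4 kcal/mol; the difference is -2.1 kcal/mol both times: unchanged to the tenth.

In this class, where 320 pairs of 264 reactions are counted, 0.5 kcal/mol is the median size of a difference's change, 4.5 kcal/mol that of a reaction energy's shift; in eight pairs out of ten the change is 1.1 kcal/mol or less; of 192 pairs with a lower member at B3LYP-D3(BJ)/def2-SVP, that member is still the lower at ωB97M-V/def2-TZVP in 148, the other one in none, and the call is too close in 44; this pair is part of that count.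

For one more pair from the class, no correction is applied: the difference at B3LYP-D3(BJ)/def2-SVP is taken over at ωB97M-V/def2-TZVP, and eight times out of ten that misses by 1.1 kcal/mol or less; the lower member stays the lower in 148 of 192 pairs that can be ranked; for a single reaction energy the median shift is 4.5 kcal/mol, two times the difference's 0.5 kcal/mol or more; what is measured is the change of level, not the error of either level.

In this pair the difference is the same to the tenth at both settings, within the rule's 1.1 kcal/mol; at B3LYP-D3(BJ)/def2-SVP as at ωB97M-V/def2-TZVP, the lower reaction energy belongs to the fluoro member.

How often such an estimate holds was counted on some computed cases of the class; for further cases it may hold less often.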